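The forecaster could see the drawn structures and the list of bonds that change, and it could see no calculated number. As drawn, the step is `CCCn1c(Sc2nc3ccc[c:1]([Cl:5])c3s2)nc2c(N)ncnc21.Fc1cc[c:6]([O-:2])cc1>>CCCn1c(Sc2nc3ccc[c:1]([O:2][c:6]4ccc(F)cc4)c3s2)nc2c(N)ncnc21.[Cl-:5]`. Read left to right, the step is an attack of an anionic nucleophile on an aromatic carbon that bears a halogen.

The substrate is two fused ring systems joined through a sulfur atom. One system carries a propyl chain and an amino group, and the other carries the chlorine on C1. In the 4-fluorophenoxide, O2 is bonded to C6 and bears the negative charge, and the fluorine stands on the ring carbon opposite C6. C1-O2 forms and C1-Cl5 breaks, so the products are a diaryl ether and chloride.

The forecaster reasoned that charge pushed into the ring would land on the carbons ortho and para to C1. It reasoned that this charge would miss the carbon bearing the ring nitrogen. The forecaster judged that the fused ring with sulfur and nitrogen would withdraw some electron density. The forecaster assumed that no nitro or cyano type acceptor was placed to take up the charge directly. The forecaster concluded that the ring would be only weakly activated. The forecaster thought the bare phenoxide a strong nucleophile, but it expected that nucleophile to have its charge spread into its own ring. The forecaster reasoned that attractive contacts between the two partners would be partly given up at the transition state. From these points it expected a barrier of real height for a step with chloride as a good leaving group. A poorly activated ring should need the new carbon-oxygen bond fairly well developed at the transition state. The carbon-chlorine bond was expected to be clearly elongated there.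

Now for the calculation. Geometries and energies come from OrbMol v2, a neural network potential. For the energies, the zero is the complex of the two partners, the scale gas-phase free energy (298 K, 1 atm, low modes after Grimme), save where noted. The step carries a 15.8 kcal/mol barrier. The blind forecast of 27.0 kcal/mol for the barrier lies 11.2 kcal/mol over the calculated value. Across the whole step the calculation has a reaction energy that comes to -18.8 kcal/mol between the minima at the two ends of the path, where the products lie together as one complex. Only one starting conformer was followed.

Next come the bonds themselves. For these, GFN2-xTB supplied the Wiberg bond orders and the charges. The bonds at C1 show a bond order of 0.48 for C1-O2 at the transition state and a bond order of 0.88 for C1-Cl5. The other bond of the oxygen shows a bond order of 1.19 for C6-O2. On the electrons, the 4-fluorophenoxide has given up charge at the transition state, and the substrate has taken up charge at the transition state.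

As a chemist I want the distances as well. The carbon-chlorine bond appears with C1-Cl5 measuring 1.73 Å at the reactant end of the path and C1-Cl5 measuring 1.81 Å at the transition state. The forecast of 2.12 Å for C1-Cl5 is 0.31 Å longer than the calculated value. The optimised structures give the ether link C1-O2 measuring 1.36 Å at the product end of the path and C1-O2 measuring 1.77 Å at the transition state. The forecast of 1.79 Å for C1-O2 is 0.02 Å longer than the calculated value. The potential was fitted to reproduce ωB97M-V/def2-TZVPD. The energy of the saddle point was lowered by three tenths of a kcal/mol, a correction fitted to DFT on steps of this kind.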